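Look at the reaction as drawn, `CC(C)(C1CC1)[C:4]#[CH:2].C[B:9](Cl)[Cl:6]>>CC(C)(C1CC1)/[C:4](=[CH:2]/[Cl:6])[B:9](C)Cl`, and at what sits on its reacting atoms. C2 carries one hydrogen. C4 is bonded to a quaternary carbon that bears two methyl groups and a cyclopropyl group. B9 carries a methyl group and two chlorines, and Cl6 is one of them. In the product, boron sits on C4 and chlorine on C2, while B9 keeps its methyl group and its other chlorine. Read the changes off the drawing: C4-B9 forms, C2-Cl6 forms and B9-Cl6 breaks.

The step drawn here, read from left to right, is a haloboration of an alkyne, boron and the halogen adding to one side over four centres.

You have one saddle point here, and several correct numbers can be quoted for it. How high is the barrier? In which kind of energy do you quote it? From which zero do you count it?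

Before you answer, fix the convention: energies are given in electronic energy at ωB97M-V/def2-TZVP//B3LYP-D3(BJ)/def2-SVP in the gas phase and a barrier is counted from the separated molecules, unless something else is named. The bare answer is a barrier of 19.9 kcal/mol in electronic energy above the separated molecules at ωB97M-V/def2-TZVP//B3LYP-D3(BJ)/def2-SVP in the gas phase.

What about zero-point energy? Counted that way, the step has a barrier of 20.9 kcal/mol in electronic energy with zero-point energy above the separated molecules at ωB97M-V/def2-TZVP//B3LYP-D3(BJ)/def2-SVP in the gas phase. Going from electronic energy to electronic energy with zero-point energy at B3LYP-D3(BJ)/def2-SVP in the gas phase moves the barrier, counted from the separated molecules, by 1.0 kcal/mol: the two values count as about the same.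

Now enthalpy. The enthalpy of activation is the difference in enthalpy between the transition state and the starting point. Next comes a barrier of 20.3 kcal/mol in enthalpy above the separated molecules at ωB97M-V/def2-TZVP//B3LYP-D3(BJ)/def2-SVP in the gas phase. Going from electronic energy to enthalpy at B3LYP-D3(BJ)/def2-SVP in the gas phase moves the barrier, counted from the separated molecules, by 0.4 kcal/mol: the two values count as about the same.

And free energy? The calculation yields a barrier of 35.0 kcal/mol in free energy (harmonic, 1 atm) above the separated molecules at ωB97M-V/def2-TZVP//B3LYP-D3(BJ)/def2-SVP in the gas phase. Going from electronic energy to free energy (harmonic, 1 atm) at B3LYP-D3(BJ)/def2-SVP in the gas phase raises the barrier, counted from the separated molecules, by 15.1 kcal/mol.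

What happens when you treat the low modes differently? That treatment brings a barrier of 35.3 kcal/mol in free energy (low modes after Grimme, 1 atm) above the separated molecules at ωB97M-V/def2-TZVP//B3LYP-D3(BJ)/def2-SVP in the gas phase.

Then change the standard state. The harmonic treatment now gives a barrier of 33.1 kcal/mol in free energy (harmonic, 1 M) above the separated molecules at ωB97M-V/def2-TZVP//B3LYP-D3(BJ)/def2-SVP in the gas phase. With the low modes treated as before, you arrive at a barrier of 33.4 kcal/mol in free energy (low modes after Grimme, 1 M) above the separated molecules at ωB97M-V/def2-TZVP//B3LYP-D3(BJ)/def2-SVP in the gas phase.

So far every count has started from the separated molecules. The two partners can also meet in a complex, and that complex offers a second zero. How far apart do the two zeros lie? Counted from the complex of the two partners the barrier in electronic energy at B3LYP-D3(BJ)/def2-SVP in the gas phase is 6.5 kcal/mol higher than counted from the separated molecules. One caution: in a basis of this size each partner borrows the other's basis functions once the two are close, which lowers the complex and the transition state by a few kcal/mol against the separated molecules (basis-set superposition).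

Now take the complex as your zero. Counted from there, the step has a barrier of 24.3 kcal/mol in electronic energy above the complex of the two partners at ωB97M-V/def2-TZVP//B3LYP-D3(BJ)/def2-SVP in the gas phase. For free energy with the same treatment of low modes and the same standard state as above, you have a barrier of 27.0 kcal/mol in free energy (low modes after Grimme, 1 M) above the complex of the two partners at ωB97M-V/def2-TZVP//B3LYP-D3(BJ)/def2-SVP in the gas phase.

Where does the step lead? The step shows a reaction energy of -6.4 kcal/mol in electronic energy between the minima at the two ends of the path at B3LYP-D3(BJ)/def2-SVP in the gas phase. The step also shows a reaction energy of -5.1 kcal/mol in electronic energy between the minima at the two ends of the path at ωB97M-V/def2-TZVP//B3LYP-D3(BJ)/def2-SVP in the gas phase.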